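Start with what is drawn. The two nitrogen reactants, `C/[N:6]=[N+:1](\C)[N-:9]C(=O)OC` and `C/[N:6]=[N+:1](\C)[N-:9]C`, each hold a chain of three nitrogens, N6, N1 and N9, with a methyl group on N6 and another on N1. N1 carries the formal positive charge and N9 the formal negative one. The partner in both cases is ethylene, `[CH2:8]=[CH2:5]`, whose two carbons are C8 and C5. N6-C8 and N9-C5 are the two new bonds, and they close a ring of five atoms. The one change is the group on N9: a methyl group in one member, a methoxycarbonyl group in the other. That group sits directly on an atom that gains a bond.

The forecaster reasoned that the barrier would depend mainly on how electron-rich and how easily bent the dipole was. With alkyl-type groups alone on the chain, the dipole should be electron-rich and N9 should be strongly nucleophilic. The forecaster expected the ester group to pull charge from N9 into its carbonyl and to blunt the attack of N9 on C5. It reasoned that N9 would also be tied into a conjugated arrangement that would have to be partly undone as the new bond formed. The forecaster judged that a stronger reverse interaction with ethylene would make up for this only in part. The forecaster concluded that the methyl member would have the lower barrier, and it guessed the size of the gap.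

Unless something else is named, an energy here is an electronic energy at ωB97M-V/def2-TZVP on geometries from B3LYP-D3(BJ)/def2-SVP in the gas phase, and a barrier is counted from the separated molecules. The blind forecast that the methyl member would have the lower barrier does not hold: the barrier in electronic energy above the separated molecules at ωB97M-V/def2-TZVP//B3LYP-D3(BJ)/def2-SVP in the gas phase for the methoxycarbonyl member, 10.5 kcal/mol, is lower than that for the methyl member, 18.3 kcal/mol. On the size of the gap, the blind forecast of 4.0 kcal/mol for the gap by which the methyl member would lie below the other, both barriers taken in electronic energy above the separated molecules at ωB97M-V/def2-TZVP//B3LYP-D3(BJ)/def2-SVP in the gas phase, came out 11.8 kcal/mol too large. Read from one member to the other, the barrier in electronic energy above the separated molecules at ωB97M-V/def2-TZVP//B3LYP-D3(BJ)/def2-SVP in the gas phase of the methoxycarbonyl member lies 7.8 kcal/mol below that of the methyl member. For comparison, the barrier in electronic energy above the separated molecules at B3LYP-D3(BJ)/def2-SVP in the gas phase for the methyl member, 14.2 kcal/mol, is higher than that for the methoxycarbonyl member, 4.6 kcal/mol.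

Now the two transition states. Charges are IAO charges and bond orders are Wiberg bond orders in the IAO basis, at B3LYP-D3(BJ)/def2-SVP. The bond to ask about next is N9-C5, on the atom that carries the change. The share of its change in bond order that N9-C5 has made at the transition state of the methoxycarbonyl member, 34%, is smaller than that at the transition state of the methyl member, 41%. The other new bond is N6-C8. N6-C8 has covered 36% of the way to its product bond order at the transition state of the methoxycarbonyl member, and N6-C8 has covered 41% of the way to its product bond order at the transition state of the methyl member. How evenly do the two bonds form within each member? At the transition state of the methoxycarbonyl member, N6-C8 and N9-C5 are about equally far along, and at the transition state of the methyl member, N6-C8 and N9-C5 are about equally far along. As for the place on the path, the transition state of the methoxycarbonyl member is early, and the transition state of the methyl member is central.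

The step ends in `COC(=O)N1CCN(C)N1C` and `CN1CCN(C)N1C`. The reaction energy in electronic energy between the separate, relaxed molecules of the two sides at ωB97M-V/def2-TZVP//B3LYP-D3(BJ)/def2-SVP in the gas phase for the methoxycarbonyl member, -49.5 kcal/mol, is lower than that for the methyl member, -35.4 kcal/mol.

Next come the charges, beginning with the two ethylene carbons. The charge on C8 at the transition state of the methyl member, -0.27 e, and that at the transition state of the methoxycarbonyl member, -0.28 e, are about the same. The charge on C5 at the transition state of the methoxycarbonyl member, -0.25 e, is more positive than that at the transition state of the methyl member, -0.29 e. On the nitrogen that carries the group, the charge on N9 at the transition state of the methoxycarbonyl member, -0.27 e, is more negative than that at the transition state of the methyl member, -0.24 e. That leaves the nitrogen at the other end of the chain. The charge on N6 at the transition state of the methoxycarbonyl member, -0.20 e, is more positive than that at the transition state of the methyl member, -0.24 e.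

Does the charge on N6 at the transition state go along with the barrier in this pair?

In this pair the lower barrier in electronic energy above the separated molecules at ωB97M-V/def2-TZVP//B3LYP-D3(BJ)/def2-SVP in the gas phase goes with the less negative charge on N6 at the transition state.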